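`C[Si](C)(C)O/[CH:9]=[CH:3]/[CH2:5][Si:6](F)(F)F`

Three fluorines sit on Si6 in `C[Si](C)(C)O/[CH:9]=[CH:3]/[CH2:5][Si:6](F)(F)F>>C[Si](C)(C)O[C@@H:9]([CH:3]=[CH2:5])[Si:6](F)(F)F`, and the fourth substituent of Si6 is the methylene carbon C5. C3 and C9 are the alkene carbons of the reactant, each bearing one hydrogen, and C5 is attached to C3. C9 carries a trimethylsilyloxy group through its oxygen, trans to C5 across the alkene as drawn. The reactant is an open-chain silyl enol ether with a trifluorosilyl group on its allylic carbon. In the single step drawn, the trifluorosilyl group migrates from one end of the three-carbon chain to the other. Si6-C9 forms and Si6-C5 breaks, while C5-C3 rises to a double bond and C3-C9 drops to a single bond. The product has its alkene at the other end of the chain, with C5 as a terminal methylene. C9 is a saturated stereocentre in it, bearing hydrogen, the oxygen of the trimethylsilyloxy group, Si6 and C3, with the configuration given in the drawing. For this reaction's class there is a card (a summary in numbers, counted over reactions of one class), made from 34 reactions that we computed ourselves; as drawn, each is a 1,3-silyl shift of an allylsilane; these reactions all start from an allylsilane with an (E) group at position 3 and three fluorines on silicon. At ωB97M-V/def2-TZVP//B3LYP-D3(BJ)/def2-SVP in the gas phase, all energies are electronic; a barrier counts from the minimum at the reactant end of the path. The card's barriers: median 47.0 kcal/mol; eight in ten from 44.6 kcal/mol to 50.2 kcal/mol. The card's test on itself: each member is left out in turn and given the median of the others; the mean absolute error is 1.5 kcal/mol, and 71% of the estimates lie within two kcal/mol. Left out in its turn, this reaction is given 47.0 kcal/mol. For this reaction the calculation gives a barrier of 50.2 kcal/mol. This reaction's barrier falls at the upper edge of the span of eight of ten of the card's barriers, within 0.1 kcal/mol of that end. The estimate came out 3.2 kcal/mol too low, a miss larger than the card's mean error of 1.5 kcal/mol. At the saddle point, Si6-C9 spans 2.14 Å to 2.20 Å over the card's middle eight tenths, is estimated at 2.18 Å and calculated at 2.13 Å; Si6-C5 spans 2.15 Å to 2.23 Å over the card's middle eight tenths, is estimated at 2.21 Å and calculated at 2.19 Å.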